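Which end of nitrous oxide goes to which alkyne carbon, and how high is the barrier each way?

Good question, and the answer starts with the drawings. `[N-:6]=[N+:4]=[O:1]` is a chain of three atoms: O1 at one end, N4 in the middle with a formal positive charge, and N6 at the other end with a formal negative charge. Its partner, `Fc1ccccc1[C:8]#[CH:2]`, is a terminal alkyne. C2 carries a hydrogen, while C8 carries a benzene ring, and that ring has a fluorine on the carbon right next to the one bound to C8. The two ends of the chain differ, and the two ends of the triple bond differ too.

Both end atoms of the chain must bond to the alkyne, and that can happen in two ways. In the path with the substituted carbon at oxygen, `[N-:6]=[N+:4]=[O:1].Fc1ccccc1[C:8]#[CH:2]>>Fc1ccccc1-[c:8]1[o:1][n:4][n:6][cH:2]1`, O1-C8 forms and N6-C2 forms, giving `Fc1ccccc1-c1cnno1`. In the path with the substituted carbon at nitrogen, `[N-:6]=[N+:4]=[O:1].Fc1ccccc1[C:8]#[CH:2]>>Fc1ccccc1-[c:8]1[n:6][n:4][o:1][cH:2]1`, O1-C2 forms and N6-C8 forms, giving `Fc1ccccc1-c1conn1`. Each product has a five-membered ring; the aryl group stands on the ring carbon bound to oxygen in one and bound to nitrogen in the other.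

What might one predict from the structures alone? The forecaster reasoned that N6 was the nucleophilic end of the chain and that O1 was the electrophilic end, which is probably mistaken: in nitrous oxide the oxygen is usually taken as the nucleophilic end and the terminal nitrogen as the electrophilic one. The forecaster reasoned that the aryl ring would make C8 the better site for an incoming nucleophilic atom, probably also a mistake, since an aryl group usually directs a nucleophile to the far carbon of the alkyne. It thought that O1 would then suit the terminal carbon C2. On the forecaster's premises, that pairing should give the better orbital match. The forecaster expected that the substituted carbon at nitrogen path would have the lower barrier.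

Unless something else is named, an energy here is an electronic energy at ωB97M-V/def2-TZVP on geometries from B3LYP-D3(BJ)/def2-SVP in the gas phase and a barrier is counted from the separated molecules. The blind forecast that the substituted carbon at nitrogen path would have the lower barrier does not hold: the barrier in electronic energy above the separated molecules at ωB97M-V/def2-TZVP//B3LYP-D3(BJ)/def2-SVP in the gas phase on the substituted carbon at oxygen path, 29.3 kcal/mol, and that on the substituted carbon at nitrogen path, 29.9 kcal/mol, are about the same.

Now let us walk to each transition state. In both, the reacting atoms form a ring of five atoms. By bond order is meant the Wiberg bond order in the IAO basis, by charge the IAO charge, at B3LYP-D3(BJ)/def2-SVP. With that settled, look at the forming bonds: O1-C8 has made 19% of its change in bond order at the transition state of the substituted carbon at oxygen path, and N6-C2 has made 33% of its change in bond order. On the other path, O1-C2 has made 27% of its change in bond order at the transition state of the substituted carbon at nitrogen path, and N6-C8 has made 29% of its change in bond order. N6-C8 and O1-C2 are about equally far along at the transition state of the substituted carbon at nitrogen path. Across the two, the transition state is early in both paths.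

How do the two heights compare when set side by side? The barrier in electronic energy above the separated molecules at ωB97M-V/def2-TZVP//B3LYP-D3(BJ)/def2-SVP in the gas phase of the substituted carbon at nitrogen path and that of the substituted carbon at oxygen path lie 0.6 kcal/mol apart, which counts as about the same. The substituted carbon at oxygen path and the substituted carbon at nitrogen path lie too close to name a winner.

Next, the atoms. What does the terminal nitrogen carry in each case? The charge on N6 at the transition state of the substituted carbon at oxygen path, -0.15 e, and that at the transition state of the substituted carbon at nitrogen path, -0.14 e, are about the same. The alkyne carbons come next. One transition state shows a charge of 0.02 e on C8 at the transition state of the substituted carbon at oxygen path and a charge of -0.18 e on C2. The other shows a charge of -0.03 e on C8 at the transition state of the substituted carbon at nitrogen path and a charge of -0.14 e on C2.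

What about the two products? The reaction energy in electronic energy between the separate, relaxed molecules of the two sides at ωB97M-V/def2-TZVP//B3LYP-D3(BJ)/def2-SVP in the gas phase on the substituted carbon at oxygen path, -47.1 kcal/mol, and that on the substituted carbon at nitrogen path, -47.0 kcal/mol, are about the same. Finally, the barriers can be read a second way: the barrier in electronic energy above the separated molecules at B3LYP-D3(BJ)/def2-SVP in the gas phase on the substituted carbon at nitrogen path, 25.4 kcal/mol, is higher than that on the substituted carbon at oxygen path, 23.3 kcal/mol.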